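What sits on and next to the reacting atoms? The ring of `CC(=O)O[C:3]1=[CH:5][CH2:2][O:9][S@@:8](=O)[CH2:1]1` has six members: C3, C5, C2, O9, S8 and C1. C3 carries the acetoxy group and is joined to C5 by a double bond. C1 is a methylene carbon bound to S8, and C2 is a methylene carbon bound to O9. S8 also carries an oxygen outside the ring. The step as drawn is `CC(=O)O[C:3]1=[CH:5][CH2:2][O:9][S@@:8](=O)[CH2:1]1>>CC(=O)O[C:3]([CH:5]=[CH2:2])=[CH2:1].O=[S:8]=[O:9]`

Which bonds change? The step drawn here, read from left to right, is a retro-hetero-Diels-Alder loss of sulfur dioxide from a sultine to a diene. C1-S8 and C2-O9 break. C3-C5 drops to a single bond, C1-C3 and C5-C2 rise to double bonds, and O9-S8 rises to a double bond. The reacting atoms form a ring of six atoms at the transition state, on an exo path.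

What would one look for in the structures alone? The forecaster reasoned that the carbon-sulfur and carbon-oxygen bonds to a sulfinyl sulfur would be weak and that sulfur dioxide would be an excellent leaving fragment. The forecaster argued that the acetoxy group on C3 would stabilise the developing conjugation and lower the barrier slightly. For the end of the step, the forecaster reasoned that two sigma bonds would be traded for pi bonds and that the diene would gain conjugation. It expected the reaction to be uphill in electronic energy, since the entropy gain of a fragmentation would be missing from such a number.

How high is the saddle point? Energies are given in electronic energy at ωB97M-V/def2-TZVP//B3LYP-D3(BJ)/def2-SVP in the gas phase, unless something else is named, and a barrier is counted from the reactant at its lowest located minimum. The calculation gives a 26.3 kcal/mol barrier in electronic energy above the reactant at its lowest located minimum at ωB97M-V/def2-TZVP//B3LYP-D3(BJ)/def2-SVP in the gas phase. The blind forecast of 27.0 kcal/mol for the barrier in electronic energy above the reactant at its lowest located minimum at ωB97M-V/def2-TZVP//B3LYP-D3(BJ)/def2-SVP in the gas phase lies 0.7 kcal/mol over the calculated value and counts as a hit.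

Does that figure depend on the kind of energy? Zero-point energy comes first, and with it the step has a 24.3 kcal/mol barrier in electronic energy with zero-point energy above the reactant at its lowest located minimum at ωB97M-V/def2-TZVP//B3LYP-D3(BJ)/def2-SVP in the gas phase. The next kind leaves a 24.4 kcal/mol barrier in enthalpy above the reactant at its lowest located minimum at ωB97M-V/def2-TZVP//B3LYP-D3(BJ)/def2-SVP in the gas phase. The harmonic treatment then yields a 24.0 kcal/mol barrier in free energy (harmonic, 1 atm) above the reactant at its lowest located minimum at ωB97M-V/def2-TZVP//B3LYP-D3(BJ)/def2-SVP in the gas phase. The treatment of the low modes brings a 24.1 kcal/mol barrier in free energy (low modes after Grimme, 1 atm) above the reactant at its lowest located minimum at ωB97M-V/def2-TZVP//B3LYP-D3(BJ)/def2-SVP in the gas phase.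

What remains is the reference state. The standard state of a free energy for dissolved species is the reference concentration or pressure at which each species is taken to be present. The molar standard state comes with a 24.0 kcal/mol barrier in free energy (harmonic, 1 M) above the reactant at its lowest located minimum at ωB97M-V/def2-TZVP//B3LYP-D3(BJ)/def2-SVP in the gas phase. Its counterpart for the low modes is a 24.1 kcal/mol barrier in free energy (low modes after Grimme, 1 M) above the reactant at its lowest located minimum at ωB97M-V/def2-TZVP//B3LYP-D3(BJ)/def2-SVP in the gas phase.

Where does the step lead? The path ends on a reaction energy in electronic energy between the minima at the two ends of the path at ωB97M-V/def2-TZVP//B3LYP-D3(BJ)/def2-SVP in the gas phase that comes to 3.2 kcal/mol. The geometry method finds a reaction energy in electronic energy between the minima at the two ends of the path at B3LYP-D3(BJ)/def2-SVP in the gas phase that comes to 3.7 kcal/mol. The fragments show a reaction energy in electronic energy between the separate, relaxed molecules of the two sides at ωB97M-V/def2-TZVP//B3LYP-D3(BJ)/def2-SVP in the gas phase that comes to 10.6 kcal/mol. The blind forecast of 6.0 kcal/mol for the reaction energy in electronic energy between the separate, relaxed molecules of the two sides at ωB97M-V/def2-TZVP//B3LYP-D3(BJ)/def2-SVP in the gas phase lies 4.6 kcal/mol under the calculated value.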